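In `CC(C)[C:4]1=[CH:1][CH:3]=[CH:2][S:9][C:6]1(C)C>>CC(C)[C:4](/[CH:1]=[CH:3]\[CH:2]=[S:9])=[C:6](C)C`, two methyl groups sit on C6, the saturated ring carbon bonded to sulfur, and an isopropyl group sits on its neighbour C4. The other ring carbons, C1, C3 and C2, each bear one hydrogen, and S9 bears no group at all. The reactant is a neutral ring of six atoms, five of them carbon and one sulfur, holding two carbon-carbon double bonds and one saturated carbon. The reaction opens this ring at sulfur: S9-C6 breaks, and no new bond forms between atoms that were apart. The double bonds then move along the carbon framework. C4-C1 drops to a single bond, and C3-C2 drops to a single bond. C6-C4 rises to a double bond, C1-C3 rises to a double bond, and S9-C2 rises to a double bond. The product is an open chain that ends in S9, a terminal sulfur bound to C2 alone, and the double bond in the middle of the chain, C1-C3, is drawn cis. As drawn, this reaction is a six-electron ring opening of a 2H-thiopyran, in which the bond from sulfur to the saturated ring carbon breaks, to an open-chain thiocarbonyl compound with a cis middle double bond; a card (a summary in numbers, counted over reactions of one class) of that class is counted over 37 such reactions that we have computed ourselves; they all start from 2,2-dimethyl-2H-thiopyran, a 2,2-dimethyl-2H-thiopyran with one further group at position 3, 4, 5 or 6, or a 2H-thiopyran whose only group stands at position 6. A barrier counts from the minimum at the reactant end of the path; all energies are electronic, at ωB97M-V/def2-TZVP//B3LYP-D3(BJ)/def2-SVP in the gas phase. From 30.2 kcal/mol to 32.4 kcal/mol run the middle eight tenths of the card's barriers; the median of all is 31.6 kcal/mol. On its own members, one left out at a time, the card's estimate errs by 1.2 kcal/mol on the mean and stays within two kcal/mol for 89% of them. For this reaction, left out of the count, the card says 31.6 kcal/mol. This reaction's barrier from the calculation itself is 30.8 kcal/mol. Of the card's barriers eight in ten fill a range, and this one lies inside it. 0.8 kcal/mol too high: so the estimate came out, a miss smaller than the card's mean error of 1.2 kcal/mol. At the saddle point, S9-C6 spans 2.61 Å to 2.70 Å over the card's middle eight tenths, is estimated at 2.65 Å and calculated at 2.66 Å.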